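What do the structures of the step `O=[C:6]=[CH:5]F.COC(=O)OC[CH:3]=[O:9]>>COC(=O)OC[C@H:3]1[C@H:5](F)[C:6](=O)[O:9]1` say about its molecules and its bonds, and what separates its two sides?

On the left, a fluorine atom sits on C5 of `O=[C:6]=[CH:5]F`, right next to the central ketene carbon C6. In `COC(=O)OC[CH:3]=[O:9]`, the aldehyde carbon C3 is double-bonded to O9, and its neighbour is a methylene carbon that bears a methyl carbonate group through oxygen.

As drawn, from left to right, this step is a [2+2] cycloaddition of a ketene with a carbonyl compound to a beta-lactone.

The ketene brings the carbon pair C5 and C6 and the aldehyde brings the pair C3 and O9, so all four reacting atoms end up in one ring. The right side is the single molecule `COC(=O)OC[C@H:3]1[C@H:5](F)[C:6](=O)[O:9]1`, and it holds a four-membered ring. Two bonds are new there: C5-C3 forms between the fluorine-bearing carbon and the aldehyde carbon, and C6-O9 closes between the central ketene carbon and the aldehyde oxygen. On the old links, C5-C6 drops to a single bond and C3-O9 drops to a single bond; no pair of atoms bonded on the left comes apart. Neither C3 nor C5 is a stereocentre on the left, and both are stereocentres as drawn on the right, with the fluorine on C5 and the carbonate-bearing methylene on C3 as the substituents of the ring.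

In this class two molecules become one; each reaction energy is the difference between the separate, relaxed molecules of the two sides: what the product side has, less what the reactant side has; geometries, harmonic frequencies and energies are all computed at B3LYP-D3(BJ)/def2-SVP in the gas phase. For this step the calculation gives a reaction energy of -45.6 kcal/mol in electronic energy and of -40.7 kcal/mol with zero-point energy: its correction is +4.9 kcal/mol. Every vibration keeps some energy even at absolute zero, its zero-point energy; where two molecules join, part of their translation and rotation turns into new vibrations, which add to the product side's zero-point energy. Taking every class together, over 22,029 computed steps in which two molecules become one, none larger than 28 non-hydrogen atoms, the median of the corrections is +4.5 kcal/mol and four in five fall between +3.4 kcal/mol and +5.6 kcal/mol; so a step of no known class is estimated by its electronic reaction energy plus 4.5 kcal/mol, with 1.1 kcal/mol as the margin. That count is mostly of cycloadditions, though, and a whole class of any kind can lie outside its margin. Narrowed to this class (383 counted steps) the median correction is +4.8 kcal/mol and four in five fall between +4.2 kcal/mol and +5.2 kcal/mol; this step lies inside that range. For a further step of the class: add 4.8 kcal/mol to its electronic reaction energy to obtain the one with zero-point energy; margin 0.6 kcal/mol (how far that range reaches from its median); both margins are on the correction between the two kinds of energy, neither on the level's own error. This step by the coarser rule: -41.1 kcal/mol, against -40.7 kcal/mol from the calculation, a gap of 0.4 kcal/mol, inside that rule's margin of 1.1 kcal/mol. The class's rule, worked likewise: -45.6 kcal/mol plus 4.8 kcal/mol gives -40.8 kcal/mol, 0.1 kcal/mol from the computed -40.7 kcal/mol, inside the class's margin of 0.6 kcal/mol; of the two the class's rule lands nearer.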